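Notes to self on `CC(=O)N(C)[c:3]1nc[cH:6][n:1][n:8]1.c1coc([C:7]#[CH:2])n1>>CC(=O)N(C)[c:3]1nc[cH:6][c:7](-c2ncco2)[cH:2]1.[N:1]#[N:8]`: the bonds to make are C3-C2 and C6-C7, the bonds to break are C3-N8 and N1-C6. The step drawn here, read from left to right, is a Diels-Alder reaction of a triazine or pyridazine with an alkyne in which dinitrogen leaves in the same kinetic step. From the saddle point the path followed at this level leads down to the aromatic ring and dinitrogen and passes the bicyclic adduct's geometry without stopping at a minimum. The left-hand ring, `CC(=O)N(C)[c:3]1nc[cH:6][n:1][n:8]1`, is a six-membered triazine with three ring nitrogens. Going round it from C3, one meets an unlabelled nitrogen, an unlabelled carbon, C6, N1 and N8, and N8 is bonded back to C3, which puts C3 and C6 opposite each other and makes N1 and N8 neighbours. C3 carries an amide nitrogen with a methyl group and an acetyl group on it; C6 carries one hydrogen. The partner, `[CH:2]#[C:7]c1ncco1`, is an oxazole with a terminal alkyne on the ring carbon between its oxygen and its nitrogen. C7 is the alkyne carbon bonded to that ring carbon, C2 is the terminal alkyne carbon with its one hydrogen, and C2-C7 is the triple bond. Breaking C3-N8 and N1-C6 frees the N1 and N8 pair from the ring as dinitrogen, `[N:1]#[N:8]`, and N8-N1 is its triple bond. The new ring in `CC(=O)N(C)[c:3]1[cH:2][c:7](-c2ncco2)[cH:6]cn1` is a pyridine, six-membered with one ring nitrogen, and C2 and C7 stand in the places of N8 and N1. In it C3 bears the amide nitrogen, C2 a hydrogen, C7 the oxazole and C6 a hydrogen. Gas phase, electronic energies, barriers from the separated molecules; the geometries come from B3LYP-D3(BJ)/def2-SVP. From B3LYP/def2-SVP to B3LYP-D3(BJ)/def2-SVP this step's barrier goes from 27.9 kcal/mol to 18.0 kcal/mol: by -9.9 kcal/mol. That move has a median of -10.0 kcal/mol in its class (296 steps computed alike) and runs from -11.9 kcal/mol to -8.5 kcal/mol in eight of ten: this step lies inside that span. For a next step computed alike expect the barrier at B3LYP-D3(BJ)/def2-SVP within 1.9 kcal/mol of its barrier at B3LYP/def2-SVP plus the class's median: eight of ten or more of the counted steps lay inside. Taken as it is, this step's barrier at B3LYP/def2-SVP misses the one at B3LYP-D3(BJ)/def2-SVP by 9.9 kcal/mol; the sum with the median is 17.9 kcal/mol, 0.1 kcal/mol the distance left: within the allowance. This step is itself among the 296 steps counted.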